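Notes to self on the azide pair. The carbamoyl member as drawn: `COC(=O)[N:8]=[N+:6]=[N-:5].NC(=O)[CH:1]=[CH2:4]>>COC(=O)[N:8]1[N:6]=[N:5][C@@H:1](C(N)=O)[CH2:4]1`. The azide `COC(=O)[N:8]=[N+:6]=[N-:5]` has a methoxycarbonyl group on N8, N6 in the centre of the chain, and N5 bare at the end. In the alkene `[CH2:4]=[CH:1]C(N)=O`, C1 carries the carbamoyl group and C4 is a bare methylene end. The formyl member keeps this azide and takes `[CH2:4]=[CH:1]C=O` as its alkene, with a formyl group on C1 in place of the carbamoyl group. Two bonds must form, N8-C4 and N5-C1. The drawn product ring has five atoms. The varied group sits directly on C1, a reacting atom.

The forecaster reasoned that a formyl group would pull electron density out of the alkene more strongly than a carbamoyl group. It reasoned that the amino nitrogen would push its lone pair back into its carbonyl and damp that pull. The forecaster expected the formyl member to have the lower barrier, and it guessed a figure for the gap.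

The level is ωB97M-V/def2-TZVP//B3LYP-D3(BJ)/def2-SVP in the gas phase and the energies are given in electronic energy, unless something else is named; a barrier is counted from the separated molecules. The blind forecast that the formyl member would have the lower barrier does not hold: the barrier in electronic energy above the separated molecules at ωB97M-V/def2-TZVP//B3LYP-D3(BJ)/def2-SVP in the gas phase for the carbamoyl member, 17.5 kcal/mol, is lower than that for the formyl member, 18.6 kcal/mol. The blind forecast of 1.5 kcal/mol for the gap by which the formyl member would lie below the other, both barriers taken in electronic energy above the separated molecules at ωB97M-V/def2-TZVP//B3LYP-D3(BJ)/def2-SVP in the gas phase, came out 2.6 kcal/mol too large. With the carbamoyl group on C1, the barrier in electronic energy above the separated molecules at ωB97M-V/def2-TZVP//B3LYP-D3(BJ)/def2-SVP in the gas phase of the carbamoyl member lies 1.1 kcal/mol below that of the formyl member.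

Now the two transition states. Each has a ring of five reacting atoms and is s-cis at the carbonyl group on C1. By bond order is meant the Wiberg bond order in the IAO basis, at B3LYP-D3(BJ)/def2-SVP. The transition state is early in both members. The varied group stands on C1. The bond to ask about next is N5-C1, and then N8-C4 at the methylene end. N8-C4 and N5-C1 are about equally far along at the transition state of the carbamoyl member. Across the pair, the two members are about the same in the mean share of their change in bond order that the two forming bonds have made, the share of its change in bond order that N8-C4 has made and the share of its change in bond order that N5-C1 has made, all at the transition state. On how evenly the two bonds form, the synchronicity at the transition state of the carbamoyl member, 0.94, is larger than that at the transition state of the formyl member, 0.86.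

At the end of the step stand `COC(=O)N1C[C@H](C(N)=O)N=N1` and `COC(=O)N1C[C@H](C=O)N=N1`, and the reaction energy in electronic energy between the separate, relaxed molecules of the two sides at ωB97M-V/def2-TZVP//B3LYP-D3(BJ)/def2-SVP in the gas phase for the carbamoyl member, -32.4 kcal/mol, is lower than that for the formyl member, -27.6 kcal/mol. One more pair of barriers to keep beside these: the barrier in electronic energy above the separated molecules at B3LYP-D3(BJ)/def2-SVP in the gas phase for the formyl member, 11.2 kcal/mol, and that for the carbamoyl member, 10.4 kcal/mol, are about the same.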